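Start with the two molecules as drawn. The azide `C[Si](C)(C)[N:4]=[N+:8]=[N-:1]` carries a trimethylsilyl group on N4, with N8 in the middle of the chain and N1 at the open end. The alkene `C/[CH:9]=[CH:5]/[N+](=O)[O-]` has a methyl group on C9 and a nitro group on C5, on opposite sides of the double bond. In the product `C[Si](C)(C)[N:4]1[N:8]=[N:1][C@@H:5]([N+](=O)[O-])[C@@H:9]1C` the silyl-bearing N4 is joined to the methyl-bearing C9, and the terminal N1 is joined to the nitro-bearing C5. Two bonds form, N4-C9 and N1-C5, and the product holds a five-membered ring made of three nitrogens and two carbons. C9-C5 drops to a single bond, and so does N4-N8. At the saddle point the reacting atoms N4, N8, N1, C5 and C9 form a ring of five atoms.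

The saddle point and the minima on both sides were optimised at B3LYP-D3(BJ)/def2-SVP in the gas phase. Every other level was then applied as a single point to those same structures. For someone who wants to quote a barrier for this addition, the questions are practical. How high is the climb from the two separate molecules? By how much does that number differ when another level is used on the same structures? A word on conventions comes in here: unless something else is named, an energy here is an electronic energy at B3LYP-D3(BJ)/def2-SVP in the gas phase, and a barrier is counted from the separated molecules.

The shifts come ahead of the barriers, beginning with the same method and the other basis set. Going from B3LYP-D3(BJ)/def2-SVP to B3LYP-D3(BJ)/def2-TZVP//B3LYP-D3(BJ)/def2-SVP, in electronic energy in the gas phase, raises the barrier, counted from the separated molecules, by 4.8 kcal/mol. Next in line, going from B3LYP-D3(BJ)/def2-SVP to M06-2X/def2-TZVP//B3LYP-D3(BJ)/def2-SVP, in electronic energy in the gas phase, raises the barrier, counted from the separated molecules, by 7.8 kcal/mol. For the third of these levels, going from B3LYP-D3(BJ)/def2-SVP to ωB97M-V/def2-TZVP//B3LYP-D3(BJ)/def2-SVP, in electronic energy in the gas phase, raises the barrier, counted from the separated molecules, by 5.3 kcal/mol. Finally, going from B3LYP-D3(BJ)/def2-SVP to ωB97X-D/def2-TZVP//B3LYP-D3(BJ)/def2-SVP, in electronic energy in the gas phase, raises the barrier, counted from the separated molecules, by 8.3 kcal/mol.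

Now the barriers themselves, in that order of levels. As computed for this cycloaddition, the barrier in electronic energy above the separated molecules in the gas phase, always with the saddle point and the minima on both sides as optimised at B3LYP-D3(BJ)/def2-SVP, comes to 12.6 kcal/mol at B3LYP-D3(BJ)/def2-SVP, 17.5 kcal/mol at B3LYP-D3(BJ)/def2-TZVP, 20.4 kcal/mol at M06-2X/def2-TZVP, 17.9 kcal/mol at ωB97M-V/def2-TZVP and 20.9 kcal/mol at ωB97X-D/def2-TZVP.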